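`CC/[C:5](=[CH:6]/[CH:7]=[N:2]/C)[O:4][SiH:9](C)C>>CC[C:5](/[CH:6]=[CH:7]\[N:2](C)[SiH:9](C)C)=[O:4]`

`C/[N:2]=[CH:7]/[CH:6]=[C:5](/C(F)(F)F)[O:4][SiH:9](C)C>>C[N:2](/[CH:7]=[CH:6]\[C:5](C(F)(F)F)=[O:4])[SiH:9](C)C`

The two reactions drawn here belong to one class: read from left to right, each is a 1,5-shift of a silyl group from oxygen to nitrogen.

The ethyl member and the trifluoromethyl member differ in one group, the one on C5: an ethyl group in one, a trifluoromethyl group in the other. The rest of the starting molecule is shared. A chain runs from C5 through C6 and C7 to N2, with a double bond at each end and a single bond in the middle. N2 carries a methyl group. C5 also carries O4, and O4 holds the silyl group: Si9, with one hydrogen and two methyl groups on it.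

In both reactions, N2-Si9 forms and O4-Si9 breaks. C5-O4 rises to a double bond, and so does C7-C6. C6-C5 drops to a single bond, and so does N2-C7.

The changed group stands on neither atom of a silicon bond that forms or breaks. Its carbon is bonded to C5, and C5 stands next to O4, the atom that loses Si9. From C5 to N2, the atom that gains Si9, is three bonds along the chain.

Each product is a ketone at C5: an ethyl ketone in the ethyl member, a trifluoromethyl ketone in the trifluoromethyl member. Beyond the carbonyl carbon, a double bond joins C6 and C7, and N2 carries the methyl group and the silyl group.

Both levels are asked on one set of geometries, optimised at B3LYP-D3(BJ)/def2-SVP; the kind of energy and the medium stay the same throughout: electronic energy, in the gas phase; no lower barrier is named where the two lie within 1.0 kcal/mol; a barrier means, for both members, the height above the reactant at its lowest located minimum.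

The ethyl member comes to a barrier of 3.8 kcal/mol at M06-2X/def2-TZVP, the trifluoromethyl member to one of 6.6 kcal/mol; the ethyl member's is the lower by 2.8 kcal/mol.

At ωB97M-V/def2-TZVP the barrier is 3.0 kcal/mol for the ethyl member and 5.3 kcal/mol for the trifluoromethyl member: the ethyl member has the lower one, by 2.3 kcal/mol.

The ethyl member's barrier moves by -0.8 kcal/mol from M06-2X/def2-TZVP to ωB97M-V/def2-TZVP, the trifluoromethyl member's by -1.3 kcal/mol; the trifluoromethyl member's barrier less the ethyl member's makes a gap of +2.8 kcal/mol before the change and of +2.3 kcal/mol after, a move of 0.5 kcal/mol.

Among 72 counted pairs that 62 reactions of the class form, 1.3 kcal/mol is the median size of a barrier's move and 0.4 kcal/mol that of a gap's; eight of ten gaps move by 0.7 kcal/mol or less; of the 51 pairs whose gap is called at M06-2X/def2-TZVP, the order is kept at ωB97M-V/def2-TZVP by 50, turned round by none and too close to call for 1; the count holds this pair too.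

As for a further pair of this class, take the gap at M06-2X/def2-TZVP as the estimate of the gap at ωB97M-V/def2-TZVP, usually to within 0.7 kcal/mol; a single barrier is another matter: its median move, 1.3 kcal/mol, is at least twice the gap's, 0.4 kcal/mol; none of these numbers says how accurate either level is.

Here the gap moves by 0.5 kcal/mol and so lies within the 0.7 kcal/mol that eight of ten keep; the pair's order holds: the ethyl member has the lower barrier at M06-2X/def2-TZVP and at ωB97M-V/def2-TZVP.

How often such an estimate holds was counted on some computed cases of the class; for further cases it may hold less often.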